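`CS[C:5](=[S:1])[O:8][CH2:2][CH2:4]CC#N>>CS[C:5]([SH:1])=[O:8].N#CC[CH:4]=[CH2:2]`

`CS[C:5](=[S:1])[O:8][CH2:2][CH2:4]C1CCC1>>CS[C:5]([SH:1])=[O:8].C1CC([CH:4]=[CH2:2])C1`

Read from left to right, both reactions drawn here are of one class: each is a Chugaev elimination.

Same in both: a methyl xanthate, with C5 as the thiocarbonyl carbon, double-bonded to S1, carrying a methylthio group and joined through O8 to an alkyl chain. In that chain C2 is the methylene on O8, and C4 is the next carbon along, holding H4. At the transition state the reacting atoms form a ring of six atoms: S1, C5, O8, C2, C4 and H4. H4-S1 forms, H4-C4 breaks and C2-O8 breaks. C4-C2 rises to a double bond, O8-C5 rises to a double bond and C5-S1 drops to a single bond. One group is changed, and it sits on C4, the atom that loses H4, right next to C2. In the cyanomethyl member that group is a methylene carrying a cyano group; in the cyclobutyl member it is a four-membered carbon ring attached through one ring carbon. Both members give the same sulfur product, a methyl dithiocarbonate with C5 now a carbonyl carbon and the former H4 on S1. The other product is the alkene: allyl cyanide from the cyanomethyl member, vinylcyclobutane from the cyclobutyl member.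

No lower barrier is named where the two lie within 1.0 kcal/mol; all barriers here are electronic energies from one level, B3LYP-D3(BJ)/def2-SVP; no structure is optimised anew in the solvent model: the geometries are the gas-phase ones; the two barriers have the same kind of zero: the reactant at its lowest located minimum.

In the gas phase the barrier is 41.0 kcal/mol for the cyanomethyl member and 38.8 kcal/mol for the cyclobutyl member: the two lie 2.2 kcal/mol apart, and the cyclobutyl member has the lower barrier.

The cyanomethyl member comes to a barrier of 40.4 kcal/mol in a conductor-like polarizable continuum model of toluene, the cyclobutyl member to one of 38.1 kcal/mol: the cyclobutyl member has the lower barrier, by 2.3 kcal/mol.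

Between the gas phase and the conductor-like model of toluene the two barriers move by -0.6 kcal/mol (the cyanomethyl member) and -0.7 kcal/mol (the cyclobutyl member); the gap, the cyclobutyl member's barrier less the cyanomethyl member's, goes from -2.2 kcal/mol to -2.3 kcal/mol: a move of 0.1 kcal/mol.

With 119 pairs of 134 reactions of this class counted, barriers move by 0.8 kcal/mol in the median, gaps by 0.3 kcal/mol, each taken without its sign; in eight of ten pairs the gap moves by 0.6 kcal/mol at most; the order that is called in the gas phase, in 86 pairs, stands in the conductor-like model of toluene in 80, is turned round in none and is too close to call in 6; the class's count takes in this pair too.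

With a further pair of the class in view, take the gap in the gas phase as the estimate of the gap in the conductor-like model of toluene, usually to within 0.6 kcal/mol; a barrier by itself moves by 0.8 kcal/mol in the median, at least twice as far as a gap (0.3 kcal/mol); these numbers are on the change of medium alone, not on how true the continuum model is.

For this pair the gap's move is 0.1 kcal/mol: within the 0.6 kcal/mol that covers eight cases of ten; the pair's order holds: the cyclobutyl member has the lower barrier in the gas phase and in the conductor-like model of toluene.

How often such an estimate holds was counted on some computed cases of the class; for further cases it may hold less often.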